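`C[C:6](=O)[N:1](C)/[CH:2]=[N:4]/c1cccnc1`

Start with the drawing. The acetyl carbon C6 sits on N1, and it carries a methyl group and a carbonyl oxygen. N1 also carries a methyl group of its own and is bonded to C2, the carbon with one hydrogen. C2 is double-bonded to N4, and N4 carries a pyridine ring through one of the ring carbons. The reaction as drawn: `C[C:6](=O)[N:1](C)/[CH:2]=[N:4]/c1cccnc1>>C[C:6](=O)[N:4](c1cccnc1)/[CH:2]=[N:1]/C`. As drawn, from left to right, this step is a 1,3-shift of an acyl group between the two nitrogens of an amidine.

Reading across the arrow, C6-N4 forms and C6-N1 breaks. In the drawing, N1-C2 rises to a double bond and C2-N4 drops to a single bond. C2 stays bonded to both nitrogens, N1 keeps its methyl group, and N4 keeps its pyridine ring. The change runs across C6, N1, C2 and N4.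

Note to self: one saddle point can carry several correct numbers called "the barrier". So what needs pinning down? How high is the saddle point, and counted from where? Does the number move when the same geometries meet another level? Does it move in a continuum solvent? And where does the step end, relative to where it began?

Ground rule for everything below: energies are given in electronic energy at ωB97M-V/def2-TZVP//B3LYP-D3(BJ)/def2-SVP in the gas phase, unless something else is named, and a barrier is counted from the reactant at its lowest located minimum. On that footing, the step has a 41.1 kcal/mol barrier in electronic energy above the reactant at its lowest located minimum at ωB97M-V/def2-TZVP//B3LYP-D3(BJ)/def2-SVP in the gas phase.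

Now the starting point. This is one molecule, so there are no separated partners to count from. The reactant end of the path is a minimum of its own, though, and it gives a second place to start. From there, the path shows a 38.0 kcal/mol barrier in electronic energy above the minimum at the reactant end of the path at ωB97M-V/def2-TZVP//B3LYP-D3(BJ)/def2-SVP in the gas phase.

Next comes the level, with the geometries held still. Keeping the structures of the saddle point and of the minima on both sides as B3LYP-D3(BJ)/def2-SVP gave them, the barrier in electronic energy above the reactant at its lowest located minimum in the gas phase is 39.3 kcal/mol at B3LYP-D3(BJ)/def2-SVP, 40.3 kcal/mol at B3LYP/6-31G(d), 40.8 kcal/mol at ωB97X-D/def2-TZVP and 41.1 kcal/mol at ωB97M-V/def2-TZVP. As a single shift against the level of the geometries, going from B3LYP-D3(BJ)/def2-SVP to ωB97X-D/def2-TZVP//B3LYP-D3(BJ)/def2-SVP, in electronic energy in the gas phase, raises the barrier, counted from the reactant at its lowest located minimum, by 1.5 kcal/mol.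

Last comes the medium, with two solvents and two continuum models for each. With the first solvent, going from the gas phase to a conductor-like polarizable continuum model of acetonitrile at B3LYP-D3(BJ)/def2-SVP, in electronic energy, moves the barrier, counted from the reactant at its lowest located minimum, by 0.7 kcal/mol, which counts as about the same, and going from the gas phase to the SMD (solvation model based on density) continuum model of acetonitrile at B3LYP-D3(BJ)/def2-SVP, in electronic energy, moves the barrier, counted from the reactant at its lowest located minimum, by 0.9 kcal/mol, which counts as about the same. With the second solvent, going from the gas phase to a conductor-like polarizable continuum model of toluene at B3LYP-D3(BJ)/def2-SVP, in electronic energy, moves the barrier, counted from the reactant at its lowest located minimum, by 0.4 kcal/mol, which counts as about the same, and going from the gas phase to the SMD (solvation model based on density) continuum model of toluene at B3LYP-D3(BJ)/def2-SVP, in electronic energy, moves the barrier, counted from the reactant at its lowest located minimum, by 1.0 kcal/mol, which counts as about the same.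

That leaves the far end of the step, where the acetyl group sits on N4. The calculation gives a 6.3 kcal/mol reaction energy in electronic energy between the minima at the two ends of the path at B3LYP-D3(BJ)/def2-SVP in the gas phase. The step comes with a 5.2 kcal/mol reaction energy in electronic energy between the minima at the two ends of the path at ωB97M-V/def2-TZVP//B3LYP-D3(BJ)/def2-SVP in the gas phase.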